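Bonds to make and break, from `CN1[C:8](=[O:5])C[CH:6](C)[CH:3]1[OH:4]>>CN([C:8]1([OH:5])C[CH:6]1C)[CH:3]=[O:4]`: C6-C8 and O5-H4 have to form, C3-C6 and O4-H4 have to break. The class of this step gathers steps that start from one molecule, drawn from two public data sets and recomputed alike, in each of which, as here, a carbon-carbon bond forms, a hydrogen-oxygen bond forms, a carbon-carbon bond breaks, a hydrogen-oxygen bond breaks, a carbon-oxygen single bond becomes a double bond and a carbon-oxygen double bond becomes a single bond. In the steps of one class the same bonds change and the same ones share an atom; the members have at most 10 non-hydrogen atoms.

The reactant is a five-membered lactam. Its ring runs from the nitrogen, which carries a methyl group, to C8, the carbonyl carbon with O5 double-bonded to it, on to a methylene carbon, then to C6, which bears a methyl group and one hydrogen, and to C3, which is bonded back to the nitrogen and bears one hydrogen and the hydroxyl oxygen O4 with H4. C6 and C8 start out apart, with the methylene carbon between them. H4 leaves O4 and ends up on O5. C3-C6 breaks, which opens the lactam ring, and C6-C8 closes a new ring. C3-O4 rises to a double bond and C8-O5 drops to a single bond. At the saddle point C3, C6, C8, O5, H4 and O4 form a ring of six atoms. New in the product is a three-membered carbon ring made of C8, C6 and the methylene carbon; C8 there bears a hydroxyl group and the nitrogen, and C3 is now a formyl carbon on that nitrogen.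

On geometries from B3LYP-D3(BJ)/def2-SVP throughout: electronic energies in the gas phase, with barriers from the minimum at the reactant end of the path. +2.5 kcal/mol: by so much this step's barrier moves from M06-2X/def2-TZVP, 90.3 kcal/mol, to ωB97M-V/def2-TZVP, 92.8 kcal/mol. The 178 steps of its class computed alike show +0.4 kcal/mol in the median for that change, eight of ten between -0.5 kcal/mol and +2.2 kcal/mol: this step lies over the upper end of that span. The class's median move is small, +0.4 kcal/mol, so it is the allowance that counts; take the barrier at M06-2X/def2-TZVP of a next step computed alike and add the median of its class; the barrier at ωB97M-V/def2-TZVP should lie within 1.8 kcal/mol of that: in the class itself that held for eight of ten or more of the steps. If nothing is added, this step's barrier at M06-2X/def2-TZVP is 2.5 kcal/mol off the one at ωB97M-V/def2-TZVP; the sum with the median, 90.7 kcal/mol, is 2.1 kcal/mol off, outside the allowance. This step is itself among the 178 steps counted.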